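Which bonds have to be made and broken in `C[C:3](=[CH2:2])[C:5](c1ccc(C#N)cc1)=[N+:1]=[N-:7]>>C[C:3]1=[C:5](c2ccc(C#N)cc2)[N:1]=[N:7][CH2:2]1`? As drawn, from left to right, this step is a 1,5-electrocyclisation of a vinyldiazo compound to a 3H-pyrazole. You make one new bond, C2-N7, and you break none.

What is the starting molecule? Read it as a chain of five atoms: C2, C3, C5, N1, N7. C2 is a methylene end, doubly bonded to C3. C3 carries a methyl group and is singly bonded to C5. C5 carries a para-cyanophenyl ring and is the carbon of the diazo unit, in which N1 bears the formal positive charge and the terminal N7 bears the formal negative charge.

Where does the new bond go? C2 and N7 are the two ends of that chain, so joining them closes a five-membered ring. What changes in the drawing besides? C2-C3 and C5-N1 drop to single bonds, and C3-C5 rises to a double bond. The product carries no formal charges, and C2 is now a ring methylene bonded to C3 and N7.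

In this class one molecule passes through the saddle point; its barriers here are measured from the reactant at its lowest located minimum, at B3LYP-D3(BJ)/def2-SVP, gas phase, on that level's own geometries and harmonic frequencies. To the electronic barrier is added the change in zero-point energy, the energy that a molecule's vibrations keep even at absolute zero. This step's barrier is 23.9 kcal/mol in electronic energy and 23.1 kcal/mol with zero-point energy: a correction of -0.8 kcal/mol. Four in five of 74 counted steps of the class show a correction from -1.2 kcal/mol to -0.8 kcal/mol, median -1.0 kcal/mol; this step's correction lies at the upper end of that range. An estimate for a further step of the class: its electronic barrier with 1.0 kcal/mol taken off, give or take 0.2 kcal/mol; at least four counted steps in five bear that out. For this step the median correction gives 22.9 kcal/mol, the computed barrier 23.1 kcal/mol: a gap of 0.2 kcal/mol, inside the margin.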